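Take the bonds that have to be made and broken in `[CH3:1][OH:9].FC(F)C[CH:8]=[O:5]>>[CH2:1]=[O:9].FC(F)C[CH2:8][OH:5]`. As drawn, from left to right, this step is an uncatalysed transfer of two hydrogens from an alcohol to a carbonyl group. Start on the left with the alcohol, `[CH3:1][OH:9]`, which is methanol. You have C1 bearing H1 and two further hydrogens that carry no label, and you have O9 bearing H9, with C1-O9 as a single bond. Which bonds does this molecule lose? H1-C1 breaks, and O9-H9 breaks. The two unnamed hydrogens on C1 stay where they are.

Now look at the partner, the aldehyde `[O:5]=[CH:8]CC(F)F`. What sits at its reacting atoms? C8 is the carbonyl carbon: it bears one hydrogen, it is joined to a methylene carbon, and it has a double bond to O5. O5 is bonded to C8 alone and bears no hydrogen. Beyond the methylene carbon stands the end of the chain, a carbon bearing two fluorines and one hydrogen. None of the bonds in that stretch of the chain is among those that change.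

What is new on the right? H1-C8 forms and H9-O5 forms, which gives you the alcohol `[OH:5][CH2:8]CC(F)F`: C8 now bears two hydrogens and O5 bears the former H9, with C8-O5 dropping to a single bond. On the other side stands formaldehyde, `[CH2:1]=[O:9]`, where C1-O9 rises to a double bond. So two bonds form and two break, and no atom carries a formal charge on either side.

On geometries from B3LYP-D3(BJ)/def2-SVP throughout: electronic energies in the gas phase, with barriers from the separated molecules. 20.5 kcal/mol at B3LYP-D3(BJ)/def2-SVP, 30.0 kcal/mol at ωB97M-V/def2-TZVP: this step's barrier moves by +9.5 kcal/mol between the two. Of its class 38 steps are computed alike: for them that move has a median of +9.0 kcal/mol, and eight of ten lie between +8.6 kcal/mol and +10.0 kcal/mol: this step lies inside that span. The barrier at B3LYP-D3(BJ)/def2-SVP with the class's median added came within 1.0 kcal/mol of the barrier at ωB97M-V/def2-TZVP in eight of ten or more of these steps: allow for as much on a next step of the class. On this step itself 20.5 kcal/mol with the median added gives 29.5 kcal/mol, 0.5 kcal/mol from the 30.0 kcal/mol at ωB97M-V/def2-TZVP: within that allowance.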